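Which bonds have to be made and broken in `Fc1cc(F)cc([C:1]#[N+:9][S-:4])c1.FC(F)(F)[C:2]#[CH:5]>>Fc1cc(F)cc(-[c:1]2[n:9][s:4][cH:5][c:2]2C(F)(F)F)c1`, and how high is the barrier to that change?

Two bonds have to be made, C1-C2 and S4-C5. The step drawn here, read from left to right, is a 1,3-dipolar cycloaddition of a nitrile sulfide to an alkyne. Let us take the left side one molecule at a time. In the nitrile sulfide, C1 is triple-bonded to N9, N9 bears the formal positive charge, and S4, at the end of the chain, bears the formal negative charge. C1 also carries a phenyl ring with two fluorine atoms, each meta to the point of attachment. The alkyne has its triple bond between C2 and C5. C2 bears the trifluoromethyl group, and C5, the terminal carbon, bears a hydrogen. The new bonds pair these atoms in one particular way: the aryl-bearing carbon C1 meets the trifluoromethyl-bearing carbon C2, and the sulfur end S4 meets the hydrogen-bearing carbon C5. On the right stands a five-membered ring, running C1, N9, S4, C5, C2 and back to C1. As for bonds to break, the drawing has none outright: C1-N9 and C2-C5, triple bonds on the left, are bonds of that ring on the right. The formal charges on N9 and S4 are absent from the product as drawn.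

The level is B3LYP-D3(BJ)/def2-SVP throughout, and the kind of energy is electronic; barriers are heights above the separated molecules; a solvent model enters by single points alone, on the geometries optimised in the gas phase. This step's barrier is 3.3 kcal/mol in the gas phase and 5.9 kcal/mol in a conductor-like polarizable continuum model of acetonitrile; the shift with the change of medium is +2.6 kcal/mol. Taking the 413 counted steps of the class together, a median shift of +2.5 kcal/mol is found, and a span of +1.9 kcal/mol to +3.8 kcal/mol for eight of ten; this step, itself counted, lies within that span. If a further step of this class is in question, its barrier in the gas phase plus 2.5 kcal/mol stands for the one in the conductor-like model of acetonitrile, plus or minus 1.3 kcal/mol, the span's greatest distance from the median; what the margin covers is the shift's spread among the counted steps, not a model's error; at 1.3 kcal/mol the margin is over half of the median's 2.5 kcal/mol: the rule says which way the barrier shifts rather than how far. This step's barrier by the rule is 3.3 kcal/mol plus 2.5 kcal/mol, which is 5.8 kcal/mol; in the conductor-like model of acetonitrile the calculation finds 5.9 kcal/mol, and that leaves 0.1 kcal/mol, inside the margin; with nothing added the gap would be 2.6 kcal/mol.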